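What does the step `N[CH:7]1[O:4][CH2:2][CH2:5]1>>N[CH:7]=[CH2:5].[O:4]=[CH2:2]` do to its atoms, and what barrier does it have?

Begin with the ring of atoms in which the bonds change: at the saddle point C7, O4, C2 and C5 form a ring of four atoms. This step is classed by the bonds that change in it: a carbon-carbon bond breaks, a carbon-oxygen bond breaks, a carbon-carbon single bond becomes a double bond and a carbon-oxygen single bond becomes a double bond; the other members are steps that start from one molecule, taken from two public data sets and computed anew, that share this pattern. Of a structure only the changing bonds, and which of them have an atom in common, decide on membership; 9 non-hydrogen atoms is the largest member's size.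

Now take the structures one at a time. The reactant, `N[CH:7]1[O:4][CH2:2][CH2:5]1`, is a single neutral molecule, a saturated ring of three carbons and one oxygen. Going round it, O4 is bonded to C7 and C2, and C5 is bonded to C2 and C7. C7 carries an amino group and one hydrogen, and it is the one ring carbon bonded to both oxygen and nitrogen. C2 and C5 are methylene carbons with two hydrogens each. O4 carries only its two ring bonds.

Two bonds break, and they share no atom. C2-C5 joins the two methylene carbons, and C7-O4 joins the amino-bearing carbon to the oxygen. Two molecules come out of the one ring. The first is aminoethene, `N[CH:7]=[CH2:5]`, where C7-C5 rises to a double bond; C7 now bears the amino group and one hydrogen, and C5 two hydrogens. The second is formaldehyde, `[O:4]=[CH2:2]`, where C2-O4 rises to a double bond; C2 bears two hydrogens, and O4 is now a terminal oxygen bonded to C2 alone.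

In this class one molecule passes through the saddle point; its barriers here are measured from the minimum at the reactant end of the path, at B3LYP-D3(BJ)/def2-SVP, on that level's own geometries and harmonic frequencies, the gas ideal at 1 atm, 298.15 K. A free energy of activation holds more than the electronic barrier: the changes in zero-point energy and thermal enthalpy, and the entropy change times minus the temperature. This step's barrier: 42.8 kcal/mol in electronic energy, 39.5 kcal/mol in free energy; the correction is -3.3 kcal/mol. The entropy term alone comes to -0.7 kcal/mol: a single molecule keeps its translation and nearly all its rotation on the way to the saddle point. In the 90 steps counted for this class the median correction is -3.5 kcal/mol, four in five from -4.6 kcal/mol to -2.7 kcal/mol; this step's correction lies inside that range. On a further step of the class take 3.5 kcal/mol off the electronic barrier and keep a margin of 1.1 kcal/mol: that held in at least four of five counted steps. Here: 42.8 kcal/mol less 3.5 kcal/mol leaves 39.3 kcal/mol, against 39.5 kcal/mol computed: 0.2 kcal/mol apart, inside the margin.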